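How high is the barrier of this step, and how much does that answer depend on the kind of calculation?

Start with what sits at the reacting atoms: on one side a boron and a nitrogen joined to each other, each carrying three hydrogens, and on the other a carbonyl carbon with a methyl group and a methylene group beside it, that methylene group carrying a trimethylsilyl group. The reaction as drawn is `[BH3-:5][NH3+:1].C[Si](C)(C)C[C:9](C)=[O:7]>>[BH2:5][NH2:1].C[Si](C)(C)C[C@@H:9](C)[OH:7]`.

The step drawn here, read from left to right, is a transfer of two hydrogens from an amine borane to a carbonyl group.

Take the two molecules in turn. The amine borane `[BH3-:5][NH3+:1]` has a formal negative charge on B5 and a formal positive charge on N1. Of the three hydrogens on N1, H1 is the one that reacts, and of the three on B5, H5 is the one that reacts. Apart from their hydrogens and each other, B5 and N1 bear nothing.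

The ketone `C[C:9](=[O:7])C[Si](C)(C)C` has C9 doubly bonded to O7. C9 carries the methyl group and the methylene group, and the silicon stands on that methylene group, one atom away from C9. Neither C9 nor O7 bears a hydrogen.

Two bonds break, H1-N1 and B5-H5. Two bonds form, H1-O7 and H5-C9. C9-O7 drops to a single bond. The silicon and its three methyl groups have no bond on the list of changes.

New in the alcohol `C[C@@H:9]([OH:7])C[Si](C)(C)C` are the hydroxyl group at O7 and the hydrogen at C9, which is drawn as a stereocentre with four different groups. In `[BH2:5][NH2:1]`, B5 and N1 each bear two hydrogens, and the formal charges are gone.

On geometries from B3LYP-D3(BJ)/def2-SVP throughout: electronic energies in the gas phase, with barriers from the separated molecules.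

This step's barrier reads 2.6 kcal/mol at B3LYP-D3(BJ)/def2-SVP and 7.4 kcal/mol at B3LYP-D3(BJ)/def2-TZVP, a move by +4.8 kcal/mol.

Among the 34 steps of its class computed alike the median move is +3.5 kcal/mol; between +3.1 kcal/mol and +4.0 kcal/mol lie eight of ten: this step lies over the upper end of that span.

Add the class's median to a barrier at B3LYP-D3(BJ)/def2-SVP: in eight of ten or more of these steps the sum lay within 0.5 kcal/mol of the barrier at B3LYP-D3(BJ)/def2-TZVP; on a next step of the class allow for as much.

Held against this step: the sum, 6.1 kcal/mol, lies 1.3 kcal/mol from the barrier at B3LYP-D3(BJ)/def2-TZVP, 7.4 kcal/mol: outside the allowance.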